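On seeing `O=CNCO` beside `[H]/N=C/OCO`, the forecaster thought of a shift of a saturated carbon from one terminus of the amide unit to the other. The forecaster pictured the migrating carbon bonding to both termini at once inside a small ring, and it reasoned that such an arrangement should be costly for a saturated carbon. A plain alkyl group was expected to meet a very high barrier in a shift of this kind. The forecaster argued that the hydroxyl group on the migrating carbon could support positive charge there through its oxygen lone pair. The transition state was therefore expected to look like an ion pair, with a cationic fragment sliding over an anionic one. The forecaster reasoned that this should bring the barrier down markedly, although it thought that charge separation without a surrounding medium would remain expensive. From the ion-pair picture the forecaster inferred that both partial bonds should be long. It reasoned that the bond to oxygen should be the slightly shorter of the two, because it thought of oxygen as the smaller atom and of the product as the higher-lying side. The forecaster judged that both bonds would be stretched by a comparable amount beyond their normal lengths, so it expected a central transition state.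

The labelled reaction is `O[CH2:8][NH:1][CH:6]=[O:5]>>[H]/[N:1]=[CH:6]/[O:5][CH2:8]O`. In the reactant C8 is bonded to N1; in the product it is bonded to O5. Between the two drawings C8-O5 forms and C8-N1 breaks. In the drawings C6-N1 rises to a double bond and C6-O5 drops to a single bond. At the saddle point the reacting atoms N1, C6, O5 and C8 form a ring of four atoms.

The energies are electronic energies at B3LYP-D3/TZVP in the gas phase, each side as the set optimised it: the energies and the saddle point come from the RGD1 data set, which assigned the saddle point to this reaction with a trained classifier and reports no path followed from it at a DFT level. Ours are the bond orders (Wiberg, IAO basis) and the IAO charges, at B3LYP-D3(BJ)/def2-SVP on the set's geometries.

The geometry of the ring comes before the energies. The optimised saddle point has C8-O5 at 2.21 Å at the transition state. The forecast of 2.05 Å for C8-O5 came out 0.16 Å too short. The other bond to the migrating carbon appears as C8-N1 at 2.40 Å. For this distance, the forecast of 2.15 Å for C8-N1 came out 0.25 Å too short.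

The bond orders describe the same picture, with C8-O5 with a bond order of 0.30 and C8-N1 with a bond order of 0.26. Within the amide unit the analysis finds C6-N1 with a bond order of 1.63 and C6-O5 with a bond order of 1.38. Expressed as shares of the change between reactant and product, C8-O5 has made 33% of its change in bond order, and C8-N1 has made 75% of its change in bond order. At the transition state, C8-O5 is less advanced than C8-N1. On average the two forming and breaking bonds stand at 54% of their change in bond order at the transition state. On the position of the saddle point: the blind forecast that the transition state would be central holds: this is a central transition state.

The energies remain. The two sides are separated by a reaction energy that comes to 19.7 kcal/mol. For the way back the data give a reverse barrier above the product that comes to 39.8 kcal/mol. In the forward direction the computed result is a barrier above the reactant that comes to 59.5 kcal/mol. The blind forecast of 62.0 kcal/mol for the barrier came out 2.5 kcal/mol too high.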